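The forecaster had only the drawings to work from: the two ketenes, the atoms that react, the bonds that change, the level and the medium. It saw no number from the calculation, neither an energy nor a length nor a charge.

The step drawn here, read from left to right, is a [2+2] cycloaddition of two ketenes to a 4-alkylidene beta-lactone (the diketene type).

Partner A is `CC[CH:9]=[C:6]=O`, which bears C6 and C9, and partner B is `CC(Cl)=[C:2]=[O:8]`, which bears C2 and O8.

Anyone can read the drawings this far. Partner A carries an ethyl group on C9, and C9 is double-bonded to C6, which also holds the ketene oxygen. Partner B has C2 double-bonded to O8 on one side and, on the other side, to a carbon bearing a methyl group and a chlorine. C9-C2 and C6-O8 are the new bonds. The product is drawn with a four-membered ring, and outside that ring a double bond carries the methyl group and the chlorine.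

The forecaster reasoned that the terminal carbon C9 should be the attacking atom and that the ethyl group should push it along. It reasoned that the chlorine should make the central carbon C2 a good acceptor. The forecaster expected C9 to reach C2 first. O8 should close onto C6 only once the new bond had put negative charge on partner B. The forecaster pictured a saddle point with the carbon-carbon bond under way and the carbon-oxygen bond still long. The forecaster argued that consuming two cumulated systems and building a small ring should cost energy, and it thought that the ethyl group and the chlorine should ease the climb somewhat. The forecaster concluded that one advanced bond and one barely started bond would make a central transition state.

Now the optimised structure, which has a single imaginary frequency of 143i cm-1. How close have the two carbons come? The structure has C9-C2 measuring 1.68 Å at the transition state, and the forecast of 2.10 Å for C9-C2 is 0.42 Å longer than the calculated value. Down the path the same pair settles at C9-C2 measuring 1.51 Å at the product end of the path.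

Then come the oxygen and the carbon that must close the ring. Here the saddle point has C6-O8 measuring 2.54 Å at the transition state, and the forecast of 2.50 Å for C6-O8 is 0.04 Å shorter than the calculated value and counts as a hit. The finished ring has C6-O8 measuring 1.40 Å at the product end of the path.

Next come the bond orders. The charges are IAO charges and the bond orders are of Wiberg's kind, in the IAO basis, at B3LYP-D3(BJ)/def2-SVP. The two new bonds stand at C9-C2 with a bond order of 0.69 at the transition state and C6-O8 with a bond order of 0.11. On the old ketene bonds the structure carries C9-C6 with a bond order of 1.21 and C2-O8 with a bond order of 1.47. C9-C2 has made 70% of its change in bond order, and C6-O8 has made 11% of its change in bond order. The two forming bonds have made 41% of their change in bond order on average. The blind forecast that the transition state would be central holds: the saddle point is central.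

Where has the charge gone by this point? Partner A has given up 0.49 e of charge at the transition state, and partner B has taken up 0.49 e of charge at the transition state. The oxygen of partner B is one atom to watch, with O8 with a charge of -0.26 e at the reactant end of the path and O8 with a charge of -0.55 e at the transition state. The frontier orbitals of the two partners offer two gaps, and the gap from the HOMO of partner B to the LUMO of partner A at B3LYP-D3(BJ)/def2-SVP, 5.2 eV, is larger than the gap from the HOMO of partner A to the LUMO of partner B at B3LYP-D3(BJ)/def2-SVP, 4.3 eV.

Then the energy. The level is ωB97M-V/def2-TZVP//B3LYP-D3(BJ)/def2-SVP in the gas phase and the energies are given in electronic energy with zero-point energy, unless something else is named; a barrier is counted from the separated molecules. Getting each ketene into its saddle-point shape has a price, and the electronic distortion energy of partner A at B3LYP-D3(BJ)/def2-SVP in the gas phase, 12.0 kcal/mol, is smaller than that of partner B, 33.1 kcal/mol. Against that price stands an electronic interaction energy of -33.7 kcal/mol between the two distorted partners at the transition state at B3LYP-D3(BJ)/def2-SVP in the gas phase. The 12.0 kcal/mol of electronic energy to distort partner A, the 33.1 kcal/mol of electronic energy to distort partner B and the electronic interaction energy of -33.7 kcal/mol between them add up to the barrier of 11.4 kcal/mol in electronic energy above the separated molecules at B3LYP-D3(BJ)/def2-SVP in the gas phase.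

For the whole step the calculation has a -36.0 kcal/mol reaction energy in electronic energy with zero-point energy between the separate, relaxed molecules of the two sides at ωB97M-V/def2-TZVP//B3LYP-D3(BJ)/def2-SVP in the gas phase. The height of the saddle point comes out as a barrier of 14.8 kcal/mol in electronic energy with zero-point energy above the separated molecules at ωB97M-V/def2-TZVP//B3LYP-D3(BJ)/def2-SVP in the gas phase. The blind forecast of 24.0 kcal/mol for the barrier in electronic energy with zero-point energy above the separated molecules at ωB97M-V/def2-TZVP//B3LYP-D3(BJ)/def2-SVP in the gas phase lies 9.2 kcal/mol over the calculated value.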